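`COC/[C:5](C)=[S+:8]/[O-:6].CC(=O)[C:7]#[CH:9]`

Let us start from what is on the board. C5 carries a methyl group and a methoxymethyl group and is double-bonded to S8; S8 also holds O6, with the formal positive charge on S8 and the negative one on O6. In the other molecule, C7 bears the acetyl group, and C9 is the terminal carbon of the alkyne, with its hydrogen. We write the whole step out: `COC/[C:5](C)=[S+:8]/[O-:6].CC(=O)[C:7]#[CH:9]>>COC[C@@:5]1(C)[S:8][O:6][C:7](C(C)=O)=[CH:9]1`. As drawn, from left to right, this step is a 1,3-dipolar cycloaddition of a sulfine (a thiocarbonyl oxide) to an alkyne.

Reading across the arrow, we see two new bonds: C5-C9 forms and O6-C7 forms. C5-S8 drops to a single bond, and C9-C7, triple on the left, stands as a double bond on the right. The product as drawn holds a five-membered ring of C5, S8, O6, C7 and C9, with the methyl and methoxymethyl groups both on C5 and the acetyl group on C7. At the saddle point, the reacting atoms form a ring of five atoms.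

The saddle point and the minima on both sides were optimised at B3LYP-D3(BJ)/def2-SVP in the gas phase, and every other level we use is a single point on those geometries. How high is this saddle point, and how far does that number differ from level to level? How far does the energy of the whole step differ? Barriers are counted from the separated molecules; unless something else is named they are given in electronic energy, in the gas phase, at B3LYP-D3(BJ)/def2-SVP.

We begin by exchanging the basis set alone. In electronic energy in the gas phase, the change from B3LYP-D3(BJ)/def2-SVP to B3LYP-D3(BJ)/6-31G(d)//B3LYP-D3(BJ)/def2-SVP moves the barrier, counted from the separated molecules, by 0.6 kcal/mol, which counts as about the same. Now we return to the basis set of the geometry's own level and take a second functional. In electronic energy in the gas phase, the change from B3LYP-D3(BJ)/def2-SVP to PBE0-D3(BJ)/def2-SVP//B3LYP-D3(BJ)/def2-SVP moves the barrier, counted from the separated molecules, by 0.5 kcal/mol, which counts as about the same. Next, on that same basis set, we try a third functional. In the calculation, in electronic energy in the gas phase, the change from B3LYP-D3(BJ)/def2-SVP to ωB97X-D/def2-SVP//B3LYP-D3(BJ)/def2-SVP raises the barrier, counted from the separated molecules, by 5.5 kcal/mol. Last, we keep that third functional and exchange the basis set. In electronic energy in the gas phase, the change from B3LYP-D3(BJ)/def2-SVP to ωB97X-D/def2-TZVP//B3LYP-D3(BJ)/def2-SVP raises the barrier, counted from the separated molecules, by 14.0 kcal/mol.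

How high, then, is the saddle point itself at each level? On the geometries optimised at B3LYP-D3(BJ)/def2-SVP, the saddle point's and those of the minima on both sides, the barrier in electronic energy above the separated molecules in the gas phase comes to 9.0 kcal/mol at B3LYP-D3(BJ)/def2-SVP, 8.5 kcal/mol at B3LYP-D3(BJ)/6-31G(d), 8.5 kcal/mol at PBE0-D3(BJ)/def2-SVP, 14.6 kcal/mol at ωB97X-D/def2-SVP and 23.1 kcal/mol at ωB97X-D/def2-TZVP.

Now the energy of the whole step, with the geometry's own level at the head and the others in the same order. The calculation gives a reaction energy of -66.5 kcal/mol in electronic energy between the separate, relaxed molecules of the two sides at B3LYP-D3(BJ)/def2-SVP in the gas phase. Then comes a reaction energy of -65.0 kcal/mol in electronic energy between the separate, relaxed molecules of the two sides at B3LYP-D3(BJ)/6-31G(d)//B3LYP-D3(BJ)/def2-SVP in the gas phase. Next stands a reaction energy of -73.6 kcal/mol in electronic energy between the separate, relaxed molecules of the two sides at PBE0-D3(BJ)/def2-SVP//B3LYP-D3(BJ)/def2-SVP in the gas phase. The third functional gives a reaction energy of -70.6 kcal/mol in electronic energy between the separate, relaxed molecules of the two sides at ωB97X-D/def2-SVP//B3LYP-D3(BJ)/def2-SVP in the gas phase. Last comes a reaction energy of -50.9 kcal/mol in electronic energy between the separate, relaxed molecules of the two sides at ωB97X-D/def2-TZVP//B3LYP-D3(BJ)/def2-SVP in the gas phase.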